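On the left of `[C@H]1(CCC[N:8]1CC=C)CNC(=O)c1c(c(cc(c1OC)OC)Br)OC.[CH3:5][Br:4]>>C=CC[N@+:8]1([CH3:5])CCC[C@H]1CNC(=O)c1c(OC)c(Br)cc(OC)c1OC.[Br-:4]`, N8 is the nitrogen of a five-membered ring and bears three carbon substituents and no hydrogen: two ring carbons and an allyl group. One of its ring neighbours is a stereocentre that carries a methylene group, and this methylene links to the nitrogen of an amide whose aromatic ring holds three methoxy groups and a bromine. C5 in the bromomethane carries three hydrogens and Br4. On the right, N8 bears four carbon substituents and a formal positive charge, C5 is one of the four, and Br4 stands alone as bromide with a negative charge. As drawn, the step is a substitution of halide by a tertiary amine. In this step N8-C5 forms and C5-Br4 breaks. One saddle point lies between the two sides, and its barrier can be quoted as several numbers. How high is the barrier, what does the kind of energy do to it, and from where is it counted? Both geometries and energies were produced by OrbMol v2 (a neural network potential). For the step at hand, barriers start from the separated molecules, as gas-phase electronic energy, unless said otherwise. This step has a barrier that comes to 25.3 kcal/mol above the separated molecules, in electronic energy. The next kind of energy on hand is free energy. The treatment of low modes after Grimme gives each vibration an entropy between that of a harmonic oscillator and that of a free rotor, the closer to the rotor the softer the vibration, while zero-point energy and enthalpy stay harmonic. On the scale of free energy (1 atm, 298 K, low modes after Grimme), the barrier counted from the separated molecules lies 13.6 kcal/mol higher than in electronic energy. That places the step at a barrier that comes to 38.9 kcal/mol above the separated molecules, in free energy. From where is the barrier counted? The two partners offer two zeros: the separate molecules, and the bound pair at the minimum that they form. Counting from the partners' complex instead of the isolated molecules adds 8.3 kcal/mol to the electronic barrier. Read from that second zero, this step has a barrier that comes to 33.6 kcal/mol above the complex of both partners, in electronic energy. In the other kind of energy, the same zero gives a barrier that comes to 35.0 kcal/mol above the complex of both partners, in free energy. The path was followed from one initial conformer. The potential approximates ωB97M-V with def2-TZVPD.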